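Start with the groups on the reacting atoms, and read them off the drawing: `[F:4][C:5][F:6].CC(C)(c1c(F)c(F)c(F)c(F)c1F)[C:8]#[CH:7]>>CC(C)(c1c(F)c(F)c(F)c(F)c1F)[C:8]1=[CH:7][C@:5]1([F:4])[F:6]`. As drawn, from left to right, this step is an addition of a singlet carbene to an alkyne (a cyclopropene forms).

What do you see on the left? Two molecules. One is difluorocarbene: a single carbon, C5, that bears two fluorine atoms, F4 and F6, and nothing else. Count its bonds and you find two, both to fluorine. The other molecule is a terminal alkyne, with a triple bond that joins C7 and C8.

What sits on these two carbons? C7 carries one hydrogen. C8 carries a quaternary carbon, and that carbon bears two methyl groups and a pentafluorophenyl ring, a benzene ring with fluorine on all five of its free positions. The ring is attached one carbon away from the alkyne, and none of its fluorine atoms is bonded to C7 or C8.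

Which bonds change? Two bonds form, C5-C7 and C5-C8, and both start from the same atom, the carbene carbon. C7-C8 is a triple bond on the left and a double bond on the right. No bond breaks, and no atom leaves.

What is new in the product? A three-membered ring of C5, C7 and C8, with the double bond inside it. C5 now bears two ring bonds beside its two fluorine atoms.

On geometries from B3LYP-D3(BJ)/def2-SVP throughout: electronic energies in the gas phase, with barriers from the separated molecules. From B3LYP/def2-SVP to B3LYP-D3(BJ)/def2-SVP this step's barrier goes from 8.1 kcal/mol to 3.1 kcal/mol: by -5.0 kcal/mol. In its class, 35 steps computed alike, the same change comes to -4.8 kcal/mol in the median and to between -5.2 kcal/mol and -4.3 kcal/mol in eight of ten: this step lies inside that span. For a next step of this class computed alike: add the class's median to the barrier at B3LYP/def2-SVP and allow for 0.5 kcal/mol: in eight of ten or more of these steps the sum lay that near the barrier at B3LYP-D3(BJ)/def2-SVP. For this step too the sum came within the allowance: 3.3 kcal/mol, 0.2 kcal/mol from its barrier at B3LYP-D3(BJ)/def2-SVP; taken as it is, the barrier at B3LYP/def2-SVP misses that at B3LYP-D3(BJ)/def2-SVP by 5.0 kcal/mol; this step is itself among the 35 steps counted.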